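A: The forecaster could see the two structures, the list of bonds that change, the level and the medium, and it saw no number of the calculation. The reaction as drawn is `C[C:4](O/[N:6]=[CH:3]\[CH3:1])=[CH2:2]>>C[C:4]12O[N:6]1[CH2:3][CH2:1][CH2:2]2`.

B: What can be read off that drawing?

A: In the reactant, C4 carries a methyl group and the terminal alkene carbon C2, and an oxygen links C4 to N6. N6 is double-bonded to C3, and C3 carries C1, the methyl carbon that holds H1. The open chain becomes two fused rings. C2-C1 forms, and C4-N6 forms. H1 moves from C1 to C3, so C1-H1 breaks and C3-H1 forms. C3-N6 drops to a single bond, and C4-C2 drops to a single bond. The product holds a five-membered ring fused to a three-membered ring made of C4, N6 and the oxygen.

B: How did the forecaster read that change?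

A: It reasoned that the hydrogen shift across those two carbons would be poorly aligned. It thought the nitrogen would have to give up its double bond while entering a three-membered ring. It expected the oxygen to do little to help. The forecaster judged that the arrangement would resemble no favourable pericyclic one.

B: And from there to a forecast of the barrier and the geometry?

A: The forecaster guessed a figure for the barrier from all that. It expected a late transition state with the look of the product. The migrating hydrogen should be almost across at that point, with its bond to C3 still somewhat longer than a settled one. The closing C4-N6 bond should be partial, and a length was guessed for it as well.

B: How high is the climb in the calculation?

A: The convention comes with the answer: barriers are counted from the minimum at the reactant end of the path; unless something else is named they are given in electronic energy, in the gas phase, at B3LYP-D3(BJ)/def2-SVP. The calculation gives a 90.8 kcal/mol barrier in electronic energy above the minimum at the reactant end of the path at B3LYP-D3(BJ)/def2-SVP in the gas phase. The blind forecast of 72.0 kcal/mol for the barrier in electronic energy above the minimum at the reactant end of the path at B3LYP-D3(BJ)/def2-SVP in the gas phase came out 18.8 kcal/mol too low.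

B: And how do the two ends of the path compare?

A: Between them lies a reaction energy in electronic energy between the minima at the two ends of the path at B3LYP-D3(BJ)/def2-SVP in the gas phase that comes to -3.9 kcal/mol.

B: What motion belongs to the transition state?

A: The transition state has a single imaginary frequency of 969i cm-1. C1-H1 makes up 77% of the stretching of the four forming and breaking bonds in the imaginary mode, and C3-H1 makes up 14% of the stretching of the four forming and breaking bonds in the imaginary mode.

B: Follow the migrating hydrogen, then. Where does it stand?

A: On the side it leaves, the path has C1-H1 measuring 1.10 Å at the reactant end of the path beside C1-H1 measuring 1.61 Å at the transition state. On the side it reaches, the optimised structure shows C3-H1 measuring 1.10 Å at the product end of the path and C3-H1 measuring 1.21 Å at the transition state. The forecast of 1.35 Å for C3-H1 came out 0.14 Å too long.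

B: What about the two closures between the heavy atoms?

A: At the nitrogen, the path pairs C4-N6 measuring 1.44 Å at the product end of the path with C4-N6 measuring 2.06 Å at the transition state. The forecast of 1.95 Å for C4-N6 came out 0.11 Å too short, which counts as a hit. The closure between the two carbons shows C2-C1 measuring 2.39 Å, with C2-C1 measuring 1.54 Å at the product end of the path.

B: What do the electrons do meanwhile?

A: For this part, the bond orders are of Wiberg's kind, in the IAO basis and the charges are IAO charges. The calculation sets a charge of -0.42 e on C1 at the reactant end of the path beside a charge of -0.25 e on C1 at the transition state. The receiving carbon pairs a charge of 0.01 e on C3 at the reactant end of the path with a charge of -0.09 e on C3 at the transition state. The nitrogen pairs a charge of -0.12 e on N6 at the reactant end of the path with a charge of -0.24 e on N6 at the transition state.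

B: How far has each bond come?

A: C1-H1 stands at 73% of its change in bond order, and C3-H1 stands at 64% of its change in bond order. C2-C1 stands at 31% of its change in bond order, and C4-N6 stands at 24% of its change in bond order. The remaining two bonds carry C3-N6 with a bond order of 1.31 and C4-C2 with a bond order of 1.58.

B: And over the whole set of bonds?

A: The four forming and breaking bonds have made 48% of their change in bond order on average, with a synchronicity of 0.71 at the transition state. The path has a single stage. As to the position of the transition state, the blind forecast that the transition state would be late does not hold: the transition state is central.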